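Let us put the step on the board: `COC(=O)C[C:9]#[N+:8][CH-:2][C:5](C(F)(F)F)=[CH2:3]>>COC(=O)C[C:9]1=[N:8][CH:2]=[C:5](C(F)(F)F)[CH2:3]1`. We read the left side atom by atom. C9 is the carbon triply bonded to N8, and it carries a methylene group that leads on to the methyl ester. N8 bears the formal positive charge. Its neighbour C2 bears the formal negative charge and one hydrogen. C2 is joined to C5, and C5 carries the trifluoromethyl group. C5 is double-bonded to C3, a methylene end, so the chain runs from C9 through N8, C2 and C5 out to C3.

Now the right side. It bears no formal charges, and it holds a five-membered ring. C9-C3 is the new bond. C5-C3 drops to a single bond, C2-C5 rises to a double bond, and C9-N8 is drawn double here where it was drawn triple on the left. C5 keeps its trifluoromethyl group, C2 keeps its hydrogen, and C9 keeps the side chain with the ester group.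

The step drawn here, read from left to right, is a 1,5-electrocyclisation of a C-vinyl nitrile ylide.

Two conventions go on the board next. What follows is electronic energy at B3LYP-D3(BJ)/def2-SVP in the gas phase, with each barrier counted from the minimum at the reactant end of the path, wherever nothing else is named. Bond orders are Wiberg bond orders in the IAO basis.

With those in place we can walk the path from the reactant end, asking at each stop what the atoms are doing. Where does the transition state lie? The transition state is reached at 33% of the stretch of the path in which the bonds change. How far has the bond change come at that place? Judged by how far the bond change has come at the transition state, 24% (under 40% early, over 60% late), the transition state is early; the per cent of the stretch says where it lies on the way, which is another measure. How high does the path go? The calculation gives a barrier of 12.3 kcal/mol at B3LYP-D3(BJ)/def2-SVP in the gas phase, in electronic energy, above the minimum at the reactant end of the path. Right beside it stands a barrier of 10.3 kcal/mol at ωB97M-V/def2-TZVP//B3LYP-D3(BJ)/def2-SVP in the gas phase, in electronic energy, above the minimum at the reactant end of the path.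

Our attention now goes to C3 and C9, the two atoms of the new bond. How far apart are they at the next point we choose, and where is the energy there? At 49% of the stretch of the path in which the bonds change, the electronic energy at B3LYP-D3(BJ)/def2-SVP in the gas phase is 9.7 kcal/mol above the minimum at the reactant end of the path, with C9-C3 at 2.26 Å (bond order 0.51). How far along the stretch does C9-C3 reach the midpoint of its change? C9-C3 has made half of its change by 53% of the stretch of the path in which the bonds change. What do C9 and C3 show at one further point? At 99% of the stretch of the path in which the bonds change, the electronic energy at B3LYP-D3(BJ)/def2-SVP in the gas phase is 28.5 kcal/mol below the minimum at the reactant end of the path, with C9-C3 at 1.64 Å (bond order 0.97). From the point at 99% of that stretch the energy has 15.5 kcal/mol yet to fall to the minimum at the product end of the path. For the step as drawn, we have a reaction energy of -44.0 kcal/mol at B3LYP-D3(BJ)/def2-SVP in the gas phase, in electronic energy, between the minima at the two ends of the path. On the same geometries the more reliable ωB97M-V/def2-TZVP gives this step a reaction energy of -52.5 kcal/mol.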